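In `C/[N:6]=[N+:9](\C)[N-:5]c1cccc(F)c1.Br[C:1]#[CH:3]>>C[N:6]1[N:9](C)[N:5](c2cccc(F)c2)[CH:3]=[C:1]1Br`, N5 carries a fluorophenyl ring, N6 and N9 each carry a methyl group, C1 carries bromine and C3 carries hydrogen. N9 bears the formal positive charge and N5 the formal negative one.

The step drawn here, read from left to right, is a 1,3-dipolar cycloaddition of an azimine to an alkyne.

Which bonds change? Two bonds form, N6-C1 and N5-C3, while N6-N9 drops to a single bond and C1-C3 drops from a triple to a double bond. The three nitrogens and the two alkyne carbons end up in one five-membered ring, and the formal charges are gone.

What should such a step cost? The forecaster judged the azimine a reactive, high-energy dipole. It expected the alkyne to pay a distortion cost in bending toward the ring. From these structures one would expect a barrier near the middle of the range for a dipole meeting an alkyne.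

And what should the step release? The forecaster reasoned that two nitrogen-carbon sigma bonds would replace a nitrogen-nitrogen pi bond and a carbon-carbon pi bond. It expected the charge-separated dipole to be neutralized. The forecaster concluded that the step would be exothermic.

How high is the barrier, then? For everything that comes next, barriers are counted from the separated molecules; unless something else is named they are given in electronic energy, in the gas phase, at ωB97M-V/def2-TZVP//B3LYP-D3(BJ)/def2-SVP. The calculation arrives at a 14.9 kcal/mol barrier in electronic energy above the separated molecules at ωB97M-V/def2-TZVP//B3LYP-D3(BJ)/def2-SVP in the gas phase.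

The blind forecast of 17.0 kcal/mol for the barrier in electronic energy above the separated molecules at ωB97M-V/def2-TZVP//B3LYP-D3(BJ)/def2-SVP in the gas phase lies 2.1 kcal/mol over the calculated value.

How does that number stand at the other levels? With the saddle point and the minima on both sides kept as optimised at B3LYP-D3(BJ)/def2-SVP, the barrier in electronic energy above the separated molecules in the gas phase comes to 11.2 kcal/mol at B3LYP-D3(BJ)/def2-SVP, 16.3 kcal/mol at M06-2X/def2-TZVP, 10.4 kcal/mol at PBE0-D3(BJ)/def2-SVP, 18.1 kcal/mol at ωB97X-D/def2-TZVP and 14.9 kcal/mol at ωB97M-V/def2-TZVP.

Each level can also be held beside the one that made the geometries. Set against B3LYP-D3(BJ)/def2-SVP, M06-2X/def2-TZVP//B3LYP-D3(BJ)/def2-SVP raises the barrier, counted from the separated molecules, by 5.2 kcal/mol, both in electronic energy in the gas phase. In the same way, set against B3LYP-D3(BJ)/def2-SVP, ωB97X-D/def2-TZVP//B3LYP-D3(BJ)/def2-SVP raises the barrier, counted from the separated molecules, by 6.9 kcal/mol, both in electronic energy in the gas phase. For the remaining level, set against B3LYP-D3(BJ)/def2-SVP, PBE0-D3(BJ)/def2-SVP//B3LYP-D3(BJ)/def2-SVP moves the barrier, counted from the separated molecules, by 0.8 kcal/mol, which counts as about the same, both in electronic energy in the gas phase.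

What does a surrounding medium do? Two solvents come in here, each with two continuum models. Going from the gas phase to a conductor-like polarizable continuum model of acetonitrile at B3LYP-D3(BJ)/def2-SVP, in electronic energy, raises the barrier, counted from the separated molecules, by 2.5 kcal/mol. With the second model of that solvent, going from the gas phase to the SMD (solvation model based on density) continuum model of acetonitrile at B3LYP-D3(BJ)/def2-SVP, in electronic energy, raises the barrier, counted from the separated molecules, by 1.2 kcal/mol. For the other solvent, going from the gas phase to a conductor-like polarizable continuum model of toluene at B3LYP-D3(BJ)/def2-SVP, in electronic energy, raises the barrier, counted from the separated molecules, by 1.4 kcal/mol. Its second model completes the set, and going from the gas phase to the SMD (solvation model based on density) continuum model of toluene at B3LYP-D3(BJ)/def2-SVP, in electronic energy, moves the barrier, counted from the separated molecules, by 0.3 kcal/mol, which counts as about the same.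

Where does the step lead?

The step has a reaction energy in electronic energy between the minima at the two ends of the path at ωB97M-V/def2-TZVP//B3LYP-D3(BJ)/def2-SVP in the gas phase that comes to -50.1 kcal/mol.

The same minima have a reaction energy in electronic energy between the minima at the two ends of the path at B3LYP-D3(BJ)/def2-SVP in the gas phase that comes to -47.7 kcal/mol.

The step also has a reaction energy in electronic energy between the separate, relaxed molecules of the two sides at ωB97M-V/def2-TZVP//B3LYP-D3(BJ)/def2-SVP in the gas phase that comes to -62.3 kcal/mol.

The blind forecast of -46.0 kcal/mol for the reaction energy in electronic energy between the separate, relaxed molecules of the two sides at ωB97M-V/def2-TZVP//B3LYP-D3(BJ)/def2-SVP in the gas phase lies 16.3 kcal/mol over the calculated value.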